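The methylcarbamoyl member: `C[N+:7](=[CH2:1])[N-:6]C(=O)C(F)(F)F.CNC(=O)[CH:8]=[CH2:3]>>CNC(=O)[C@H:8]1[CH2:1][N:7](C)[N:6](C(=O)C(F)(F)F)[CH2:3]1`. The cyclopropyl member: `C[N+:7](=[CH2:1])[N-:6]C(=O)C(F)(F)F.C1CC1[CH:8]=[CH2:3]>>C[N:7]1[CH2:1][C@H:8](C2CC2)[CH2:3][N:6]1C(=O)C(F)(F)F`.

The two reactions drawn here belong to one class: read from left to right, each is a 1,3-dipolar cycloaddition of an azomethine imine to an alkene.

What stays the same in both reactions is the azomethine imine. In it, the methylene carbon C1 is doubly bonded to N7, which carries a methyl group and the formal positive charge. N7 is bonded to N6, which carries the formal negative charge and a trifluoroacetyl group. The reacting part of the alkene is also the same: a double bond between C8 and the terminal methylene carbon C3.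

In each reaction, two bonds form: C1-C8 and N6-C3. No bond breaks as drawn. C1-N7 drops to a single bond, and C8-C3 drops to a single bond. The formal charges on N7 and N6 are absent from the products.

The one group that is changed stands on C8, an atom that gains a bond. In the methylcarbamoyl member, C8 bears a carbonyl carbon whose nitrogen carries a methyl group and a hydrogen. In the cyclopropyl member, the group is a saturated ring of three carbons, attached through one ring carbon.

Each product is a saturated five-membered ring with two adjacent nitrogens. Starting from N6, the ring runs through C3, C8 and C1 to N7. C8 is a stereocentre in each product.

The two barriers have the same kind of zero: the separated molecules; at 1.0 kcal/mol or less a gap counts as too close to call; one set of geometries, from B3LYP-D3(BJ)/def2-SVP, serves both kinds of energy, and the harmonic frequencies come from there too; the level and the medium stay the same throughout: B3LYP-D3(BJ)/def2-SVP, in the gas phase; 298.15 K and 1 atm, ideal gas, are the conditions of the free energies; from two separated molecules a barrier in free energy also counts the free motion that is lost when the two move as one at the saddle point, which the electronic energy leaves out. The members are compared by their exo transition states, and the endo ones are left out.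

The methylcarbamoyl member comes to a barrier of 2.2 kcal/mol in electronic energy, the cyclopropyl member to one of 6.5 kcal/mol, a gap of 4.3 kcal/mol with the methylcarbamoyl member as the lower.

The barriers in free energy are 17.6 kcal/mol for the methylcarbamoyl member and 21.4 kcal/mol for the cyclopropyl member; between the two lies a gap of 3.8 kcal/mol, the methylcarbamoyl member being the lower.

The change from electronic energy to free energy moves the methylcarbamoyl member's barrier by +15.4 kcal/mol and the cyclopropyl member's by +14.9 kcal/mol; taken as the cyclopropyl member's barrier less the methylcarbamoyl member's, the gap is +4.3 kcal/mol in electronic energy and +3.8 kcal/mol in free energy, a move of 0.5 kcal/mol.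

Taking the counted pairs of the class together, 66 pairs of 96 reactions, 15.1 kcal/mol is the median size of a barrier's move and 0.5 kcal/mol that of a gap's; eight of ten gaps move by 1.0 kcal/mol or less; where the gap is called in electronic energy, in 42 pairs, the order holds in free energy in 38, turns in none and is too close to call in 4; this pair is one of those counted.

With a further pair of the class in view, the estimate of the gap in free energy is the gap in electronic energy, to within 1.0 kcal/mol in eight cases of ten; a barrier by itself moves by 15.1 kcal/mol in the median, at least twice as far as a gap (0.5 kcal/mol); the 1.0 kcal/mol comes from the spread of the gaps' moves and says nothing of the error of the harmonic treatment.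

Here the gap moves by 0.5 kcal/mol, which is within the allowance of 1.0 kcal/mol; the pair's order holds: the methylcarbamoyl member has the lower barrier in electronic energy and in free energy.

How often such an estimate holds was counted on some computed cases of the class; for further cases it may hold less often.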